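How high is the barrier for swinging the chlorinated benzene ring of this molecule around its bond to the triazole? That is a fair one-line question, and the answer begins with the drawing, well before any figure.

Here is the molecule: `O=S(=O)(Cc1ccccc1)Cc1n[n:2][c:6](-[c:8]2[cH:3]ccc[c:9]2[Cl:4])[n:7]1[NH2:1]`. Read it from the far end. A benzyl group sits on a sulfonyl group, and a methylene link runs from that sulfur to a triazole, an aromatic ring of five atoms. The triazole has three nitrogens, and the carbon C6 carries the benzene ring through C6-C8.

Both energies and geometries were obtained with OrbMol v2, which is a neural network potential. The whole sulfonyl arm stays on the far side of the triazole, and our attention belongs on the bond C6-C8.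

What happens here is the passage of two linked aromatic rings through one plane. Now look at the four atoms that flank that bond, as they decide who meets whom on the way. Around C6-C8, N7 bears an amino group, N2 is bare, C9 bears a chlorine and C3 bears a hydrogen. Going through the plane brings N7 past C3 and N2 past C9.

The drawing leaves several things open. How far from the plane do the rings sit at each stage? Does the bond between them stretch? Does the angle at C6 open? How near do the passing atoms come? How high is the climb, and where does the end lie against the start?

Take the shape in that order. The twist of one ring against the other reads 2° at the transition state, against about 55° in the form it leaves and about 40° in the form it reaches. The torsion N7-C6-C8-C9 is 176° at the transition state. In the form it leaves C6-C8 is 1.47 Å, at the saddle point 1.48 Å, in the form it reaches 1.47 Å. The angle N7-C6-C8 moves from 124° through 127° at the transition state to 125°. Turn next to the pairs that go by each other. At the saddle point, where N7 meets C3, N1···H3 is down to 2.15 Å. Where N2 passes C9, N2···Cl4 closes to 2.88 Å at the saddle.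

The potential was fitted to ωB97M-V in def2-TZVPD. With the shape in hand, we can come back to your question.

Energies are gas-phase electronic energy, measured from the starting form. This turn has a barrier of 4.4 kcal/mol.

One starting conformer stands behind the barrier. The end lies 2.4 kcal/mol above the start. That leaves a return barrier of 2.0 kcal/mol.

Only this passage was computed, not the one that brings N7 past C9.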